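Let us take this case from the side of someone who has only the drawing. What could the forecaster see? The two structures, the list of bonds that change, and the kind of calculation that was asked for. What could it see of the result? Nothing: every length and every energy was hidden from it.

Here is the drawing: `[H]/[N:3]=[C:2](\N)[CH2:6]/[CH:1]=C\O>>N[C:2]([NH:3]/[CH:1]=C\O)=[CH2:6]`. Read it with me. In the reactant, C6 is a methylene carbon bonded to C2 and to C1. In the product, C1 sits on N3. So N3-C1 forms and C1-C6 breaks. Meanwhile C2-C6 rises to a double bond and N3-C2 drops to a single bond. How many atoms take part? Four, namely C1, C6, C2 and N3, and they form a ring of four atoms at the transition state.

Now the reasoning. The forecaster reasoned that a carbon group shifting within so small a ring would overlap poorly with both partners, so the barrier should be very high. It thought that two features would soften this. The enol oxygen could, in the forecaster's mistaken view, steady positive charge on the migrating carbon; in fact it sits on the other alkene carbon and is not conjugated with the orbital that would be left empty on C1. The forecaster argued, also mistakenly, that the two nitrogens could spread negative charge over the remaining fragment; only N3 can share that charge with C6 by resonance, as the amino group sits on the middle carbon. From this the forecaster pictured an ion-pair-like arrangement, and it expected both changing bonds to be long there. The forecaster concluded that the barrier would stand above ordinary pericyclic values but below the extreme for such shifts. The forecaster judged that breaking and making would be advanced to a like degree, so it expected a central transition state.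

The RGD1 data set gives the saddle point and the energies: electronic energies at B3LYP-D3/TZVP in the gas phase, each side as the set optimised it. Ours, on the set's geometries, are the bond orders (Wiberg, IAO basis) and the IAO charges, at B3LYP-D3(BJ)/def2-SVP. The set assigned the saddle point to this reaction with a trained classifier, and it reports no path followed from it at a DFT level.

What does the saddle point look like? The calculation gives N3-C1 at 1.55 Å and C1-C6 at 1.76 Å at the transition state. On how far each has come: N3-C1 stands at 78% of its change in bond order, and C1-C6 stands at 30% of its change in bond order. So making runs ahead of breaking, against the forecaster's guess that they would be advanced to a like degree. On the pair as a whole: the two forming and breaking bonds have made 54% of their change in bond order on average. Where does the charge sit? The calculation puts a charge of 0.01 e on C1 and a charge of -0.37 e on C6.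

How high is the climb? The calculation gives a barrier of 76.8 kcal/mol above the reactant. For the two sides set against each other it gives a reaction energy that comes to 12.3 kcal/mol. For the way back it gives a 64.5 kcal/mol reverse barrier above the product.

Now go through the items with me, one at a time. On the forming bond: the blind forecast of 2.00 Å for N3-C1 at the transition state came out 0.45 Å too long. On the breaking bond: the forecast of 2.10 Å for C1-C6 came out 0.34 Å too long. On the position of the saddle point: the blind forecast that the transition state would be central holds: this is a central transition state. On the energy: the blind forecast of 40.0 kcal/mol for the barrier came out 36.8 kcal/mol too low.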